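`[C-:7]#[O+:5].C[N:1](C)[C:4](=O)O`

Two bonds have to be made, C7-C4 and N1-C7, and one has to be given up: N1-C4 breaks. The starting molecules are carbon monoxide, `[C-:7]#[O+:5]`, and the carbamic acid `C[N:1](C)[C:4](=O)O`. In the acid, N1 carries two methyl groups and is bonded to C4, the carbon of the acid group. In the product `C[N:1](C)[C:7](=[O:5])[C:4](=O)O`, C7 stands between N1 and C4 and is still bonded to its own oxygen, O5. So the carbon of carbon monoxide is slipped into the bond between nitrogen and the acid carbon. At the saddle point three of the four labelled atoms make up a ring, and one of the bonds that change lies outside that ring.

A number for such a step always belongs to a level of theory. For what comes next, the level is B3LYP-D3(BJ)/def2-SVP in the gas phase and the energies are given in electronic energy, unless something else is named; a barrier is counted from the separated molecules. The saddle point and the minima on both sides of it were optimised at that level; each of the other levels was then applied as a single point to those structures.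

How high is the barrier, and what does it do when the energy is taken at one of the other levels?

The shifts come before the barriers. With the same basis set but the dispersion term left off, in electronic energy in the gas phase, the change from B3LYP-D3(BJ)/def2-SVP to B3LYP/def2-SVP//B3LYP-D3(BJ)/def2-SVP raises the barrier, counted from the separated molecules, by 3.4 kcal/mol. For the remaining level, in electronic energy in the gas phase, the change from B3LYP-D3(BJ)/def2-SVP to ωB97M-V/def2-TZVP//B3LYP-D3(BJ)/def2-SVP raises the barrier, counted from the separated molecules, by 7.6 kcal/mol.

Now the barriers themselves, in that order of levels. At the level of the geometry the calculation finds a 56.5 kcal/mol barrier in electronic energy above the separated molecules at B3LYP-D3(BJ)/def2-SVP in the gas phase. Next comes a 59.9 kcal/mol barrier in electronic energy above the separated molecules at B3LYP/def2-SVP//B3LYP-D3(BJ)/def2-SVP in the gas phase. The third value is a 64.1 kcal/mol barrier in electronic energy above the separated molecules at ωB97M-V/def2-TZVP//B3LYP-D3(BJ)/def2-SVP in the gas phase.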